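`O=c1o[cH:4][cH:9][cH:7][cH:8]1.O=C[C:1](F)=[CH2:2]>>O=C[C@@:1]1(F)[C@@H:4]2OC(=O)[C@@H:8]([CH:7]=[CH:9]2)[CH2:2]1`

`O=c1o[cH:4][cH:9][cH:7][cH:8]1.CC[C:1](C=O)=[CH2:2]>>CC[C@:1]1(C=O)[C@@H:4]2OC(=O)[C@@H:8]([CH:7]=[CH:9]2)[CH2:2]1`

The two reactions drawn here belong to one class: read from left to right, each is a Diels-Alder reaction of a 2-pyrone with an alkene.

The fluoro member carries a fluorine atom on C1 of the alkene, and the ethyl member carries an ethyl group on that same atom; nothing else differs between the two drawings. The other partner is the same in both: the pyrone, a six-membered ring of five carbons and one oxygen, with a carbonyl group on the ring carbon next to that oxygen. C4 is the ring carbon bonded to the ring oxygen, C8 is the ring carbon bonded to the carbonyl carbon, and C9 and C7 lie between them. The alkene in each member has a methylene end, C2, double-bonded to C1, and C1 also bears an aldehyde group. Two bonds form in each reaction: C8-C2 forms and C4-C1 forms. No bond breaks. C2-C1, C9-C4 and C8-C7 each drop to a single bond, and C7-C9 rises to a double bond. The changed group sits directly on a reacting atom, one that gains a new bond to C4. Each product is a bridged lactone: a new carbon ring runs through C1, C2, C8, C7, C9 and C4, and the ring oxygen and the carbonyl carbon span C4 and C8. In it C1 holds the aldehyde group and either the fluorine or the ethyl group.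

The barriers are given in electronic energy, in the gas phase; gaps of 1.0 kcal/mol or less are left uncalled; the geometries come from B3LYP-D3(BJ)/def2-SVP for both levels; for either member a barrier is the height above the separated molecules.

At B3LYP/def2-SVP one finds a barrier of 23.1 kcal/mol for the fluoro member and of 25.2 kcal/mol for the ethyl member: the two lie 2.1 kcal/mol apart, and the fluoro member has the lower barrier.

The fluoro member comes to a barrier of 13.9 kcal/mol at B3LYP-D3(BJ)/def2-SVP, the ethyl member to one of 14.0 kcal/mol, a gap of 0.1 kcal/mol: too close to call.

The barriers move by -9.2 kcal/mol for the fluoro member and by -11.2 kcal/mol for the ethyl member between B3LYP/def2-SVP and B3LYP-D3(BJ)/def2-SVP; the ethyl member's barrier less the fluoro member's makes a gap of +2.1 kcal/mol before the change and of +0.1 kcal/mol after, a move of 2.0 kcal/mol.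

Among 178 counted pairs that 125 reactions of the class form, a barrier's move has a median size of 11.0 kcal/mol, a gap's move one of 0.8 kcal/mol, and eight of ten gaps move by no more than 1.4 kcal/mol; among the 122 pairs with a called gap at B3LYP/def2-SVP the order is the same at B3LYP-D3(BJ)/def2-SVP for 107, the other way round for 1 and too close to call for 14; the count takes in this pair too.

Turning to a further pair of the class, the gap at B3LYP-D3(BJ)/def2-SVP is usually found within 1.4 kcal/mol of the gap at B3LYP/def2-SVP; a barrier by itself moves by 11.0 kcal/mol in the median, at least twice as far as a gap (0.8 kcal/mol); these numbers leave aside how near either level comes to the truth.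

This pair's own move of the gap, 2.0 kcal/mol, lies beyond the 1.4 kcal/mol that covers eight cases of ten; the pair's order, called at B3LYP/def2-SVP, comes too close to call at B3LYP-D3(BJ)/def2-SVP.

How often such an estimate holds was counted on some computed cases of the class; for further cases it may hold less often.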